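Which bonds have to be made and broken in `C/[C:2](=[CH:7]/[CH:1]=[N:3]/CC#N)[O:4][SiH:9](C)C>>C[C:2](/[CH:7]=[CH:1]\[N:3](CC#N)[SiH:9](C)C)=[O:4]`? N3-Si9 has to form, and O4-Si9 has to break. The step drawn here, read from left to right, is a 1,5-shift of a silyl group from oxygen to nitrogen.

What links the two atoms that exchange the silicon? In the reactant, O4 is bonded to C2, C2 is double-bonded to C7, C7 is singly bonded to C1, and C1 is double-bonded to N3. This open chain joins a silyl enol ether to an imine: O4 is the ether oxygen and N3 the imine nitrogen.

What sits at the reacting atoms? Si9 bears one hydrogen and two methyl groups. C2 bears a methyl group, and C7 and C1 bear one hydrogen each. N3 bears a cyanomethyl group through its methylene end.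

What is new in the product? C2-O4 rises to a double bond and C1-C7 rises to a double bond, while N3-C1 drops to a single bond and C7-C2 drops to a single bond. The product is a ketone at C2 and an enamine at N3, and N3 now bears Si9, C1 and the cyanomethyl group.

On geometries from B3LYP-D3(BJ)/def2-SVP throughout: electronic energies in the gas phase, with barriers from the reactant at its lowest located minimum. This step's barrier reads 3.6 kcal/mol at B3LYP-D3(BJ)/def2-SVP and 4.9 kcal/mol at B3LYP-D3(BJ)/def2-TZVP, a move by +1.3 kcal/mol. For that change the class's median is +1.1 kcal/mol over 64 steps computed alike; eight of ten lie between +0.7 kcal/mol and +3.0 kcal/mol; this step lies inside that span. Here the allowance outweighs the class's median move, +1.1 kcal/mol; the barrier at B3LYP-D3(BJ)/def2-TZVP of a next step computed alike is estimated by its barrier at B3LYP-D3(BJ)/def2-SVP with the class's median added, give or take 1.9 kcal/mol: of the steps counted, eight of ten or more bear that out. If nothing is added, this step's barrier at B3LYP-D3(BJ)/def2-SVP is 1.3 kcal/mol off the one at B3LYP-D3(BJ)/def2-TZVP; adding the median gives 4.7 kcal/mol and leaves 0.2 kcal/mol: within the allowance. This step is one of the 64 steps counted.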